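What sits on the reacting atoms as drawn? In `Fc1ccc([N:6]=[N+:5]=[N-:2])cc1` the fluorophenyl ring stands on N6 at one end of the three-nitrogen chain, N5 is the middle atom, and N2 at the other end bears no group. In `Br[C:7]#[CH:3]` a bromine stands on C7 and a hydrogen on C3, and the two carbons share a triple bond. What has to be known now is how these ends can meet, and two pairings exist.

In the names of the paths, the substituted carbon is C7, the substituted nitrogen is N6 and the terminal nitrogen is N2. The path called substituted carbon at terminal nitrogen is `Fc1ccc([N:6]=[N+:5]=[N-:2])cc1.Br[C:7]#[CH:3]>>Fc1ccc(-[n:6]2[n:5][n:2][c:7](Br)[cH:3]2)cc1`: N6-C3 and N2-C7 form, and the bromine-bearing C7 ends up bonded to N2. The path called substituted carbon at substituted nitrogen is `Fc1ccc([N:6]=[N+:5]=[N-:2])cc1.Br[C:7]#[CH:3]>>Fc1ccc(-[n:6]2[n:5][n:2][cH:3][c:7]2Br)cc1`: N6-C7 and N2-C3 form, and the fluorophenyl ring and the bromine end up on the neighbouring ring atoms N6 and C7. Each product is a five-membered ring of N6, N5, N2 and the two carbons.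

Can the drawn structures tell the two pairings apart? The forecaster reasoned that N6 would be the nucleophilic end of the chain and N2 the more electrophilic end. It thought that C3 would be the carbon most willing to accept electron density. The forecaster argued that N6 should pair with C3 and N2 with C7. It judged that the other pairing would be the less favourable electronic match and would put the aryl ring beside the bromine. The forecaster expected that the substituted carbon at terminal nitrogen path would have the lower barrier.

The setting, unless another is named: electronic energy, ωB97M-V/def2-TZVP//B3LYP-D3(BJ)/def2-SVP, the gas phase, with a barrier measured from the separated molecules. The blind forecast that the substituted carbon at terminal nitrogen path would have the lower barrier does not hold: the barrier in electronic energy above the separated molecules at ωB97M-V/def2-TZVP//B3LYP-D3(BJ)/def2-SVP in the gas phase on the substituted carbon at substituted nitrogen path, 19.9 kcal/mol, and that on the substituted carbon at terminal nitrogen path, 20.7 kcal/mol, are about the same.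

How wide is the gap between the two? The barrier in electronic energy above the separated molecules at ωB97M-V/def2-TZVP//B3LYP-D3(BJ)/def2-SVP in the gas phase of the substituted carbon at terminal nitrogen path and that of the substituted carbon at substituted nitrogen path lie 0.8 kcal/mol apart, which counts as about the same. And what may be said of the two paths on that gap? The substituted carbon at substituted nitrogen path and the substituted carbon at terminal nitrogen path lie too close to name a winner.

What do the two saddle points look like? Two yardsticks are needed at each: distance and bond order. By bond order is meant the Wiberg bond order in the IAO basis, by charge the IAO charge, at B3LYP-D3(BJ)/def2-SVP.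

Take the path that joins N6 to C3. N6-C3 at the transition state of the substituted carbon at terminal nitrogen path, 2.19 Å, and N2-C7, 2.21 Å, are about the same. As for the progress of these bonds, at the transition state of the substituted carbon at terminal nitrogen path, N6-C3 and N2-C7 are about equally far along.

Now take the path that joins N6 to C7. N2-C3 at the transition state of the substituted carbon at substituted nitrogen path, 2.14 Å, is shorter than N6-C7, 2.25 Å. How far have these two bonds come? at the transition state of the substituted carbon at substituted nitrogen path, N2-C3 and N6-C7 are about equally far along.

Where on the path do these saddle points stand? The transition state is early in both paths.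

Do the nitrogen ends carry different charges at these points? The two paths are about the same in the charge on N6 and the charge on N2, all at the transition state. What of the two carbons? The optimised structure of the one path has -0.19 e on C3 at the transition state of the substituted carbon at terminal nitrogen path and -0.18 e on C7. The other path has -0.16 e on C7 at the transition state of the substituted carbon at substituted nitrogen path and -0.22 e on C3.

How do the two products compare with the starting molecules? The reaction energy in electronic energy between the separate, relaxed molecules of the two sides at ωB97M-V/def2-TZVP//B3LYP-D3(BJ)/def2-SVP in the gas phase on the substituted carbon at terminal nitrogen path, -75.5 kcal/mol, is lower than that on the substituted carbon at substituted nitrogen path, -73.7 kcal/mol.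

One further check on the barriers remains. The barrier in electronic energy above the separated molecules at B3LYP-D3(BJ)/def2-SVP in the gas phase on the substituted carbon at terminal nitrogen path, 15.5 kcal/mol, is higher than that on the substituted carbon at substituted nitrogen path, 14.0 kcal/mol.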